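When `[CH2:3]=[CH:6][C:2](=[CH2:1])Br` and `[CH2:7]=[C:5](Cl)C=O` combine to a six-membered ring, which paths are open, what barrier does each have, and how do their transition states differ?

Two new bonds must be made, and none has to be broken outright. In the diene, C1 and C3 are the methylene ends: C1 is bonded to C2, the carbon that carries bromine, and C3 is bonded to C6. In the alkene, C7 is the methylene end, and C5 carries chlorine and the formyl group. Each methylene end of the diene needs one alkene carbon, and there are two ways to pair them. One way makes C3-C7 and C1-C5, and C2 and C5 then stand meta on the ring. The other way makes C3-C5 and C1-C7, and the same two ring carbons then stand para. With either pairing, C6-C2 rises to a double bond, and C3-C6, C2-C1 and C5-C7 each drop to a single bond. Written with labels, one pairing is `Br[C:2]([CH:6]=[CH2:3])=[CH2:1].O=C[C:5](Cl)=[CH2:7]>>O=C[C@@:5]1(Cl)[CH2:1][C:2](Br)=[CH:6][CH2:3][CH2:7]1` and the other is `Br[C:2]([CH:6]=[CH2:3])=[CH2:1].O=C[C:5](Cl)=[CH2:7]>>O=C[C@:5]1(Cl)[CH2:3][CH:6]=[C:2](Br)[CH2:1][CH2:7]1`. Each pairing goes by two names, endo and exo, and the endo and exo products of one pairing are drawn as mirror images, but the hand drawn at C5 is arbitrary, as each path gives both enantiomers. The endo meta path leads to `O=C[C@]1(Cl)CCC=C(Br)C1`, the exo para path to `O=C[C@]1(Cl)CC=C(Br)CC1`, the endo para path to `O=C[C@@]1(Cl)CC=C(Br)CC1` and the exo meta path to `O=C[C@@]1(Cl)CCC=C(Br)C1`.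

Three questions stand open. What barrier does each of the four paths have? Do the paths separate by pairing, or by the names endo and exo? Which of the two new bonds has come further at each transition state?

The reacting atoms form a ring of six atoms at each of the four transition states, and in all four the formyl group is s-cis to the reacting C5-C7 double bond. For the progress of the bonds, note that the charges are IAO charges and the bond orders are of Wiberg's kind, in the IAO basis, at B3LYP-D3(BJ)/def2-SVP. For the heights, energies are given in electronic energy at ωB97M-V/def2-TZVP//B3LYP-D3(BJ)/def2-SVP in the gas phase, unless something else is named, and a barrier is counted from the separated molecules.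

Take the pairing C3-C7 and C1-C5 under the name endo: on average the two forming bonds stand at 34% of their change in bond order at the transition state of the endo meta path. The calculation arrives at a barrier of 16.4 kcal/mol in electronic energy above the separated molecules at ωB97M-V/def2-TZVP//B3LYP-D3(BJ)/def2-SVP in the gas phase on the endo meta path. Now the pairing C3-C5 and C1-C7 under the name exo: on average the two forming bonds stand at 32% of their change in bond order at the transition state of the exo para path. This saddle point comes to a barrier of 16.2 kcal/mol in electronic energy above the separated molecules at ωB97M-V/def2-TZVP//B3LYP-D3(BJ)/def2-SVP in the gas phase on the exo para path. The same pairing under the name endo is next: on average the two forming bonds stand at 32% of their change in bond order at the transition state of the endo para path. Its computed transition state has a barrier of 15.5 kcal/mol in electronic energy above the separated molecules at ωB97M-V/def2-TZVP//B3LYP-D3(BJ)/def2-SVP in the gas phase on the endo para path. There remains C3-C7 and C1-C5 under the name exo: on average the two forming bonds stand at 34% of their change in bond order at the transition state of the exo meta path. Here the optimised structure shows a barrier of 17.2 kcal/mol in electronic energy above the separated molecules at ωB97M-V/def2-TZVP//B3LYP-D3(BJ)/def2-SVP in the gas phase on the exo meta path.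

Now the two para paths side by side: the barrier in electronic energy above the separated molecules at ωB97M-V/def2-TZVP//B3LYP-D3(BJ)/def2-SVP in the gas phase of the endo para path and that of the exo para path lie 0.7 kcal/mol apart, which counts as about the same. On this pair, the endo para path and the exo para path lie too close to name a winner. Between the two endo paths, the barrier in electronic energy above the separated molecules at ωB97M-V/def2-TZVP//B3LYP-D3(BJ)/def2-SVP in the gas phase of the endo para path and that of the endo meta path lie 0.9 kcal/mol apart, which counts as about the same. Between the two exo paths, the barrier in electronic energy above the separated molecules at ωB97M-V/def2-TZVP//B3LYP-D3(BJ)/def2-SVP in the gas phase on the exo meta path, 17.2 kcal/mol, and that on the exo para path, 16.2 kcal/mol, are about the same. Across all four, the calculation has a range of 1.7 kcal/mol between the lowest and the highest value of the barrier in electronic energy above the separated molecules at ωB97M-V/def2-TZVP//B3LYP-D3(BJ)/def2-SVP in the gas phase in the series. Going from the exo meta path to the endo para path lowers the barrier in electronic energy above the separated molecules at ωB97M-V/def2-TZVP//B3LYP-D3(BJ)/def2-SVP in the gas phase by 1.7 kcal/mol, from 17.2 kcal/mol to 15.5 kcal/mol.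

How much energy does each step release? Taking the products in turn, in rising order of the reaction energy in electronic energy between the separate, relaxed molecules of the two sides at ωB97M-V/def2-TZVP//B3LYP-D3(BJ)/def2-SVP in the gas phase: the endo para path, -49.8 kcal/mol, and the exo para path, -49.8 kcal/mol, and the endo meta path, -49.6 kcal/mol, and the exo meta path, -49.6 kcal/mol, about the same.

What separates the transition states? With the meta pairing, at the transition state of the endo meta path, C1-C5 is less advanced than C3-C7, and at the transition state of the exo meta path, C3-C7 is further along than C1-C5. With the para pairing, at the transition state of the exo para path, C1-C7 is further along than C3-C5, and C1-C7 is further along than C3-C5 at the transition state of the endo para path. How even is the progress of the two bonds? Path by path, in rising order of the synchronicity at the transition state: the exo para path, 0.49, and the endo para path, 0.50, about the same; the endo meta path, 0.59, and the exo meta path, 0.59, about the same. And where on the path do the saddle points stand? Here the transition state is early in all four paths.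

Next, the charges on the alkene carbons. The calculation assigns C5 with a charge of -0.06 e at the transition state of the endo meta path beside C7 with a charge of -0.25 e. The next structure carries C5 with a charge of -0.07 e at the transition state of the exo para path beside C7 with a charge of -0.24 e. Then comes C5 with a charge of -0.08 e at the transition state of the endo para path beside C7 with a charge of -0.24 e. The remaining structure has C5 with a charge of -0.06 e at the transition state of the exo meta path beside C7 with a charge of -0.25 e.

The barriers at the level used for the geometries complete the answer. The pairing C3-C7 and C1-C5 has a barrier of 8.8 kcal/mol in electronic energy above the separated molecules at B3LYP-D3(BJ)/def2-SVP in the gas phase on the endo meta path and a barrier of 9.5 kcal/mol in electronic energy above the separated molecules at B3LYP-D3(BJ)/def2-SVP in the gas phase on the exo meta path. The pairing C3-C5 and C1-C7 has a barrier of 8.1 kcal/mol in electronic energy above the separated molecules at B3LYP-D3(BJ)/def2-SVP in the gas phase on the exo para path and a barrier of 7.3 kcal/mol in electronic energy above the separated molecules at B3LYP-D3(BJ)/def2-SVP in the gas phase on the endo para path.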